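`FC(F)[C:6]#[N+:8][S-:3].Cc1ccc(S(=O)(=O)[C:9]#[N:1])cc1`

Two bonds have to be made here, C6-N1 and S3-C9, and no bond has to break outright. C6-N8 and N1-C9, drawn as triple bonds on the left, end up inside the new ring. Write the step on the board and read it with me: `FC(F)[C:6]#[N+:8][S-:3].Cc1ccc(S(=O)(=O)[C:9]#[N:1])cc1>>Cc1ccc(S(=O)(=O)[c:9]2[s:3][n:8][c:6](C(F)F)[n:1]2)cc1`. What do you see in the structures? S3 carries the formal negative charge and N8 the formal positive one, C6 bears the difluoromethyl group, and C9 bears the sulfonyl group with its tolyl ring. Join S3 to C9 and C6 to N1, and a ring of five atoms closes: S3, N8, C6, N1, C9. The step drawn here, read from left to right, is a 1,3-dipolar cycloaddition of a nitrile sulfide to a nitrile.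

Where do the structures come from? The saddle point and the minima on both sides were optimised at B3LYP-D3(BJ)/def2-SVP, in the gas phase, and every other level you meet today is a single point on those structures. That leaves two open questions for you. How high is the barrier at the level of the geometry? How far does that number shift at each other level? Fix the convention for the energies: barriers are counted from the complex of the two partners; unless something else is named they are given in electronic energy, in the gas phase, at B3LYP-D3(BJ)/def2-SVP.

Begin by leaving out the dispersion term and changing the basis set: in electronic energy in the gas phase, the change from B3LYP-D3(BJ)/def2-SVP to B3LYP/6-31G(d)//B3LYP-D3(BJ)/def2-SVP raises the barrier, counted from the complex of the two partners, by 1.9 kcal/mol. What does the dispersion term do at the geometry's own level? At B3LYP-D3(BJ)/def2-SVP, in electronic energy, the D3(BJ) dispersion term lowers the barrier, counted from the complex of the two partners, by 1.7 kcal/mol. Keep the dispersion term and change the basis set, and in electronic energy in the gas phase, the change from B3LYP-D3(BJ)/def2-SVP to B3LYP-D3(BJ)/def2-TZVP//B3LYP-D3(BJ)/def2-SVP raises the barrier, counted from the complex of the two partners, by 1.5 kcal/mol.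

How high, then, is the barrier at each level? Keeping the structures of the saddle point and of the minima on both sides as B3LYP-D3(BJ)/def2-SVP gave them, the barrier in electronic energy above the complex of the two partners in the gas phase is 5.6 kcal/mol at B3LYP-D3(BJ)/def2-SVP, 7.5 kcal/mol at B3LYP/6-31G(d), 7.3 kcal/mol at B3LYP/def2-SVP and 7.1 kcal/mol at B3LYP-D3(BJ)/def2-TZVP.

Now the reaction energies, in the same order of levels. The step comes out with a -55.8 kcal/mol reaction energy in electronic energy between the minima at the two ends of the path at B3LYP-D3(BJ)/def2-SVP in the gas phase. Next stands a -54.4 kcal/mol reaction energy in electronic energy between the minima at the two ends of the path at B3LYP/6-31G(d)//B3LYP-D3(BJ)/def2-SVP in the gas phase, and beside it a -53.6 kcal/mol reaction energy in electronic energy between the minima at the two ends of the path at B3LYP/def2-SVP//B3LYP-D3(BJ)/def2-SVP in the gas phase. The last of the four is a -54.9 kcal/mol reaction energy in electronic energy between the minima at the two ends of the path at B3LYP-D3(BJ)/def2-TZVP//B3LYP-D3(BJ)/def2-SVP in the gas phase. Outside that comparison, ωB97M-V/def2-TZVP, which benchmarks usually find more accurate, gives this step a reaction energy of -63.7 kcal/mol on the same geometries.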